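The forecaster had the structures in front of it, along with the bonds that change, the level and the medium. It had no number from the calculation. The step as drawn is `[CH:7]#[N+:4][NH-:3].COC(=O)C1=CC(=O)[CH:9]=[CH:5]C1=O>>COC(=O)C1=CC(=O)[C@H:9]2[CH:7]=[N:4][NH:3][C@H:5]2C1=O`. The step drawn here, read from left to right, is a 1,3-dipolar cycloaddition of a nitrile imine to an alkene. Partner A is `[CH:7]#[N+:4][NH-:3]`, which bears N3, N4 and C7, and partner B is `COC(=O)C1=CC(=O)[CH:9]=[CH:5]C1=O`, which bears C5 and C9.

Reading the drawing, partner A is a chain of three heavy atoms: C7 is triple-bonded to N4, and N4 is joined to N3, which carries one hydrogen. The formal charges are plus on N4 and minus on N3. Partner B is a six-membered ring that bears two ring carbonyl groups and an ester group. C9 and C5 are joined by a ring double bond, and each of them stands next to one of the carbonyl carbons. Two bonds form, C7-C9 and N3-C5, and C9-C5 drops to a single bond while C7-N4 drops to a double bond. C7, N4, N3, C5 and C9 then make up a new five-membered ring, fused to the six-membered ring along C9-C5.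

The forecaster reasoned that the two carbonyl groups and the ester group would strip the C9-C5 double bond of electrons. It also reasoned that partner A would carry a high-lying filled orbital and would push electrons into partner B. The forecaster expected that pairing to keep the barrier low. It expected an early transition state for the same reason. The forecaster thought that C7 would be the better nucleophilic end because it would carry more of that orbital than N3. It concluded that the C7-C9 distance should stay shorter at the transition state than the N3-C5 distance.

The optimised saddle point carries a single imaginary frequency of 350i cm-1, and its reacting atoms form a ring of five atoms. The new carbon-carbon contact spans a C7-C9 distance of 2.21 Å at the transition state. The forecast of 2.20 Å for C7-C9 proved 0.01 Å too short, which counts as a hit. At the nitrogen end of partner A, the contact to C5 spans an N3-C5 distance of 2.43 Å. The forecast of 2.45 Å for N3-C5 proved 0.02 Å too long, which counts as a hit. In the product the same two bonds measure a C7-C9 distance of 1.53 Å at the product end of the path and an N3-C5 distance of 1.46 Å.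

Turning to the frontier orbitals, the calculation places the HOMO of partner A at -6.5 eV at B3LYP-D3(BJ)/def2-SVP and the LUMO of partner B at -3.9 eV at B3LYP-D3(BJ)/def2-SVP. The gap from the HOMO of partner B to the LUMO of partner A at B3LYP-D3(BJ)/def2-SVP, 6.7 eV, is larger than the gap from the HOMO of partner A to the LUMO of partner B at B3LYP-D3(BJ)/def2-SVP, 2.7 eV.

For the energy of the step, energies are given in electronic energy at ωB97M-V/def2-TZVP//B3LYP-D3(BJ)/def2-SVP in the gas phase and a barrier is counted from the separated molecules, unless something else is named. Bending each partner into its saddle-point shape has a price, and the electronic distortion energy of partner A at B3LYP-D3(BJ)/def2-SVP in the gas phase, 12.1 kcal/mol, is larger than that of partner B, 7.2 kcal/mol. Against that stands an electronic interaction energy of -24.6 kcal/mol between the two distorted partners at the transition state at B3LYP-D3(BJ)/def2-SVP in the gas phase. Overall the step comes with a reaction energy that comes to -65.0 kcal/mol in electronic energy between the separate, relaxed molecules of the two sides at ωB97M-V/def2-TZVP//B3LYP-D3(BJ)/def2-SVP in the gas phase. The climb itself comes out as an 8.3 kcal/mol barrier in electronic energy above the complex of the two partners at ωB97M-V/def2-TZVP//B3LYP-D3(BJ)/def2-SVP in the gas phase. The same saddle point carries a -1.0 kcal/mol barrier in electronic energy above the separated molecules at ωB97M-V/def2-TZVP//B3LYP-D3(BJ)/def2-SVP in the gas phase. The blind forecast of 8.0 kcal/mol for the barrier in electronic energy above the separated molecules at ωB97M-V/def2-TZVP//B3LYP-D3(BJ)/def2-SVP in the gas phase proved 9.0 kcal/mol too high. Counted from the separated molecules this barrier is negative: the two first bind to a complex 9.3 kcal/mol below them, and the saddle point still lies below where they started.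

Bond orders are Wiberg bond orders in the IAO basis and charges are IAO charges, at B3LYP-D3(BJ)/def2-SVP. The new bonds show a bond order of 0.30 for C7-C9 at the transition state and a bond order of 0.21 for N3-C5. Of the bonds already present, the saddle point has a bond order of 2.12 for C7-N4, a bond order of 1.52 for C9-C5 and a bond order of 1.51 for N4-N3. As for charge, partner A has given up 0.18 e of charge at the transition state, and partner B has taken up 0.18 e of charge at the transition state. Along the path the bonds change in one stage, and along the path C7-C9 changes before N3-C5. C7-C9 stands at 31% of its change in bond order at the transition state, and N3-C5 stands at 21% of its change in bond order. On average the two forming bonds stand at 26% of their change in bond order. The blind forecast that the transition state would be early holds: the saddle point is early.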